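`F/[CH:4]=[CH:2]/[CH:3]=[CH2:6].CN1C(=O)[CH:7]=[CH:8]C1=O`

Bonds to be made: C6-C7 forms and C4-C8 forms. Those are the only new sigma bonds, and no bond is broken outright. Within the diene `F/[CH:4]=[CH:2]/[CH:3]=[CH2:6]`, C6-C3 drops to a single bond, C2-C4 drops to a single bond, and C3-C2 rises to a double bond. In the imide partner `CN1C(=O)[CH:7]=[CH:8]C1=O`, C7-C8 drops to a single bond. The fluorine stands on C4, a terminal carbon of the diene, and C6 is the plain methylene end. C7 and C8 each carry one carbonyl of the imide ring, and the nitrogen carries a methyl group. The product is `CN1C(=O)[C@@H:8]2[C@H:4](F)[CH:2]=[CH:3][CH2:6][C@@H:7]2C1=O`: a new cyclohexene fused along C7-C8 to the imide ring that was already there.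

At the saddle point the reacting atoms C6, C3, C2, C4, C8 and C7 form a ring of six atoms, and the approach located is the endo one. The saddle point and the minima on both sides were optimised at B3LYP-D3(BJ)/def2-SVP; all other levels below are single points on those structures.

Questions for myself: how high is the climb from the two separate molecules to this saddle point, and how much does the number depend on the level it is quoted at?

Convention for these notes: unless something else is named, an energy here is an electronic energy at B3LYP-D3(BJ)/def2-SVP in the gas phase, and a barrier is counted from the separated molecules.

At the geometry's own level the calculation finds a 6.2 kcal/mol barrier in electronic energy above the separated molecules at B3LYP-D3(BJ)/def2-SVP in the gas phase. For the whole step it comes with a reaction energy of -48.4 kcal/mol in electronic energy between the separate, relaxed molecules of the two sides at B3LYP-D3(BJ)/def2-SVP in the gas phase.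

Now the single points, one level after another. The next level by name comes with a 17.3 kcal/mol barrier in electronic energy above the separated molecules at B3LYP/6-31G(d)//B3LYP-D3(BJ)/def2-SVP in the gas phase. As a shift, set against B3LYP-D3(BJ)/def2-SVP, B3LYP/6-31G(d)//B3LYP-D3(BJ)/def2-SVP raises the barrier, counted from the separated molecules, by 11.2 kcal/mol, both in electronic energy in the gas phase. Its value for the whole step is a reaction energy of -39.1 kcal/mol in electronic energy between the separate, relaxed molecules of the two sides at B3LYP/6-31G(d)//B3LYP-D3(BJ)/def2-SVP in the gas phase.

Next level: I note a 10.5 kcal/mol barrier in electronic energy above the separated molecules at M06-2X/6-311+G(d,p)//B3LYP-D3(BJ)/def2-SVP in the gas phase. Here set against B3LYP-D3(BJ)/def2-SVP, M06-2X/6-311+G(d,p)//B3LYP-D3(BJ)/def2-SVP raises the barrier, counted from the separated molecules, by 4.3 kcal/mol, both in electronic energy in the gas phase. The product side comes out as a reaction energy of -49.2 kcal/mol in electronic energy between the separate, relaxed molecules of the two sides at M06-2X/6-311+G(d,p)//B3LYP-D3(BJ)/def2-SVP in the gas phase.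

Then the two levels with the triple-zeta basis. One of them yields a 7.8 kcal/mol barrier in electronic energy above the separated molecules at PBE0-D3(BJ)/def2-TZVP//B3LYP-D3(BJ)/def2-SVP in the gas phase. Written as a shift, set against B3LYP-D3(BJ)/def2-SVP, PBE0-D3(BJ)/def2-TZVP//B3LYP-D3(BJ)/def2-SVP raises the barrier, counted from the separated molecules, by 1.6 kcal/mol, both in electronic energy in the gas phase. For reactants to product it has a reaction energy of -50.5 kcal/mol in electronic energy between the separate, relaxed molecules of the two sides at PBE0-D3(BJ)/def2-TZVP//B3LYP-D3(BJ)/def2-SVP in the gas phase.

The other one returns a 14.7 kcal/mol barrier in electronic energy above the separated molecules at ωB97X-D/def2-TZVP//B3LYP-D3(BJ)/def2-SVP in the gas phase. For my notes, set against B3LYP-D3(BJ)/def2-SVP, ωB97X-D/def2-TZVP//B3LYP-D3(BJ)/def2-SVP raises the barrier, counted from the separated molecules, by 8.5 kcal/mol, both in electronic energy in the gas phase. The matching number for the whole step is a reaction energy of -47.4 kcal/mol in electronic energy between the separate, relaxed molecules of the two sides at ωB97X-D/def2-TZVP//B3LYP-D3(BJ)/def2-SVP in the gas phase.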